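The question is how high the barrier of the step `Clc1cccc([N:5]=[N+:7]=[N-:3])c1.C[Se][CH:1]=[CH2:6]>>C[Se][C@H:1]1[N:5](c2cccc(Cl)c2)[N:7]=[N:3][CH2:6]1` stands and what that figure depends on. In the azide, N5 carries the aryl ring with its chlorine in the meta position, N7 is the central nitrogen and N3 is the terminal one. In the alkene, C1 carries the methylseleno group and C6 is a bare methylene end. The drawing asks for two new bonds: N5-C1 forms and N3-C6 forms. C1-C6 drops to a single bond, and N5-N7 drops to a single bond. The product holds a ring of five atoms.

The step drawn here, read from left to right, is a 1,3-dipolar cycloaddition of an azide to an alkene.

The azide would have to bend, and both partners would have to pay for lost conjugation before the new bonds were made. The forecaster reasoned that these costs create the barrier. It argued that the selenium donor and the electron-poor aryl azide should trim them somewhat. The forecaster reasoned that two pi bonds would be traded for two sigma bonds. It expected the step to run downhill, minus what the aryl nitrogen and the selenium lone pair would give up in conjugation.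

The setting, unless another is named: electronic energy, ωB97M-V/def2-TZVP//B3LYP-D3(BJ)/def2-SVP, the gas phase, with a barrier measured from the separated molecules.

For this step the calculation places the saddle point at a 19.6 kcal/mol barrier in electronic energy above the separated molecules at ωB97M-V/def2-TZVP//B3LYP-D3(BJ)/def2-SVP in the gas phase. The blind forecast of 19.0 kcal/mol for the barrier in electronic energy above the separated molecules at ωB97M-V/def2-TZVP//B3LYP-D3(BJ)/def2-SVP in the gas phase proved 0.6 kcal/mol too low, which counts as a hit.

The choice of level comes next, and one set of structures, the saddle point and the minima on both sides as optimised at B3LYP-D3(BJ)/def2-SVP, gives a barrier in electronic energy above the separated molecules in the gas phase of 12.5 kcal/mol at B3LYP-D3(BJ)/def2-SVP, 17.0 kcal/mol at M06-2X/6-31G(d), 22.3 kcal/mol at M06-2X/def2-TZVP, 12.8 kcal/mol at PBE0-D3(BJ)/def2-SVP and 19.6 kcal/mol at ωB97M-V/def2-TZVP. Set against the geometry's own level, going from B3LYP-D3(BJ)/def2-SVP to M06-2X/6-31G(d)//B3LYP-D3(BJ)/def2-SVP, in electronic energy in the gas phase, raises the barrier, counted from the separated molecules, by 4.5 kcal/mol. Taking the next functional and basis pairing, going from B3LYP-D3(BJ)/def2-SVP to M06-2X/def2-TZVP//B3LYP-D3(BJ)/def2-SVP, in electronic energy in the gas phase, raises the barrier, counted from the separated molecules, by 9.8 kcal/mol. The remaining comparison runs the same way: going from B3LYP-D3(BJ)/def2-SVP to PBE0-D3(BJ)/def2-SVP//B3LYP-D3(BJ)/def2-SVP, in electronic energy in the gas phase, moves the barrier, counted from the separated molecules, by 0.3 kcal/mol: the two values count as about the same.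

The medium is varied at the end of this survey. At B3LYP-D3(BJ)/def2-SVP, in electronic energy, a conductor-like polarizable continuum model of acetonitrile in place of the gas phase moves the barrier, counted from the separated molecules, by 0.6 kcal/mol: the two values count as about the same. A second treatment comes next: at B3LYP-D3(BJ)/def2-SVP, in electronic energy, the SMD (solvation model based on density) continuum model of acetonitrile in place of the gas phase lowers the barrier, counted from the separated molecules, by 1.3 kcal/mol. The other solvent is treated in the same two ways, beginning here: at B3LYP-D3(BJ)/def2-SVP, in electronic energy, a conductor-like polarizable continuum model of toluene in place of the gas phase moves the barrier, counted from the separated molecules, by 0.4 kcal/mol: the two values count as about the same. Its second model completes the set: at B3LYP-D3(BJ)/def2-SVP, in electronic energy, the SMD (solvation model based on density) continuum model of toluene in place of the gas phase lowers the barrier, counted from the separated molecules, by 1.3 kcal/mol.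

That leaves the place where the step leads, the closed ring. The path ends with a reaction energy of -26.6 kcal/mol in electronic energy between the minima at the two ends of the path at ωB97M-V/def2-TZVP//B3LYP-D3(BJ)/def2-SVP in the gas phase. It also yields a reaction energy of -22.6 kcal/mol in electronic energy between the minima at the two ends of the path at B3LYP-D3(BJ)/def2-SVP in the gas phase. The separated sides show a reaction energy of -31.9 kcal/mol in electronic energy between the separate, relaxed molecules of the two sides at ωB97M-V/def2-TZVP//B3LYP-D3(BJ)/def2-SVP in the gas phase. The blind forecast of -32.0 kcal/mol for the reaction energy in electronic energy between the separate, relaxed molecules of the two sides at ωB97M-V/def2-TZVP//B3LYP-D3(BJ)/def2-SVP in the gas phase proved 0.1 kcal/mol too low, which counts as a hit.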